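Bonds to make and break, reading `C[C:2]#[N+:4][CH2-:5].CC(C)/[CH:9]=[CH:6]/[N+](=O)[O-]>>CC(C)[C@H:9]1[CH2:5][N:4]=[C:2](C)[C@@H:6]1[N+](=O)[O-]`: C2-C6 forms, C5-C9 forms, and the double bond C6-C9 drops to a single bond.

The step drawn here, read from left to right, is a 1,3-dipolar cycloaddition of a nitrile ylide to an alkene.

The ylide is a short chain with a methyl group at one end: C2 carries the methyl group and is triple-bonded to N4, which has the formal plus charge. N4 is bonded to the methylene end C5, which has the formal minus charge and keeps its two hydrogens throughout. C2 has no hydrogen at all.

The alkene has one hydrogen on each of its two carbons. C6 also bears the nitro group, and C9 bears the isopropyl group; as drawn, these two substituents stand trans across the double bond. The nitro group has formal charges of its own, plus on its nitrogen and minus on one oxygen, and none of its atoms is among the labelled reacting atoms.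

The pairing is end to end: C2, the methyl-bearing end of the ylide, joins the nitro-bearing C6, and the methylene end C5 joins the isopropyl-bearing C9.

New in the product is a five-membered ring of C2, N4, C5, C9 and C6, with a carbon-nitrogen double bond in place of the triple bond. The ylide's formal charges are gone, and C6 and C9 are now stereocentres.

Electronic energies in the gas phase, barriers from the complex of the two partners; both levels on geometries from B3LYP-D3(BJ)/def2-SVP.

Counted from the separated molecules this step's barrier at M06-2X/def2-TZVP is negative, -2.0 kcal/mol: the two first bind to a complex 6.1 kcal/mol below them, and the saddle point still lies below where they started; so the barriers here count from that complex.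

At M06-2X/def2-TZVP this step's barrier is 4.1 kcal/mol, at ωB97M-V/def2-TZVP 4.8 kcal/mol: a move by +0.7 kcal/mol.

For that change the class's median is 0.0 kcal/mol over 193 steps computed alike; eight of ten lie between -0.3 kcal/mol and +0.5 kcal/mol; this step lies over the upper end of that span.

Between M06-2X/def2-TZVP and ωB97M-V/def2-TZVP the class's median move is small, 0.0 kcal/mol: on a next step of this class computed alike it is the allowance that counts: 0.5 kcal/mol around the barrier at M06-2X/def2-TZVP with the median added, as in eight of ten or more of these steps.

For this step the sum is 4.1 kcal/mol and the barrier at ωB97M-V/def2-TZVP 4.8 kcal/mol: 0.7 kcal/mol apart, outside the allowance; without the median added the miss is 0.7 kcal/mol; this step is one of the 193 steps counted.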